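An acetyl group and a thiophene ring sit right beside the reacting atoms in `CC(=O)[C:7]#[N+:8][O-:6].c1csc([C:4]#[CH:9])c1>>CC(=O)[c:7]1[n:8][o:6][c:4](-c2cccs2)[cH:9]1`. The step drawn here, read from left to right, is a 1,3-dipolar cycloaddition of a nitrile oxide to an alkyne. The nitrile oxide is `CC(=O)[C:7]#[N+:8][O-:6]`. Its reacting end is a chain of three atoms, C7, N8 and O6: C7 is triple-bonded to N8, N8 carries the formal positive charge and a single bond to O6, and O6 carries the formal negative charge. C7 has one further substituent, the acetyl group, joined through its carbonyl carbon, so a ketone carbonyl stands directly on the reacting carbon. The alkyne is `[CH:9]#[C:4]c1cccs1`, with its triple bond between C4 and C9. C4 is bonded to the thiophene ring at the ring carbon next to sulfur. C9 is the terminal carbon and bears one hydrogen. Two bonds form: C7-C9 joins the nitrile oxide carbon to the terminal alkyne carbon, and O6-C4 joins the oxygen to the alkyne carbon that bears the thiophene ring. At the saddle point the reacting atoms form a ring of five atoms. C7-N8, triple as drawn in the nitrile oxide, and C9-C4, triple as drawn in the alkyne, each stand as a double bond in the product when it is drawn with localised bonds. That product, `CC(=O)[c:7]1[cH:9][c:4](-c2cccs2)[o:6][n:8]1`, holds a new isoxazole ring in which C7 bears the acetyl group, C4 the thiophene ring and C9 its hydrogen, and the formal charges on N8 and O6 are gone. Gas phase, electronic energies, barriers from the separated molecules; the geometries come from B3LYP-D3(BJ)/def2-SVP. This step's barrier is 3.8 kcal/mol at B3LYP-D3(BJ)/def2-SVP and 6.0 kcal/mol at B3LYP-D3(BJ)/def2-TZVP: it moves by +2.2 kcal/mol. The class's own record, 107 steps computed alike: a median move of +2.8 kcal/mol, eight of ten from +2.2 kcal/mol to +3.7 kcal/mol: this step lies at the lower edge of that span. The barrier at B3LYP-D3(BJ)/def2-SVP with the class's median added came within 0.9 kcal/mol of the barrier at B3LYP-D3(BJ)/def2-TZVP in eight of ten or more of these steps: allow for as much on a next step of the class. This step's own sum, 6.6 kcal/mol, misses its barrier at B3LYP-D3(BJ)/def2-TZVP by 0.6 kcal/mol: within the allowance.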